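Let us put both molecules on the board and read what is drawn. The first is `C[C:4]1=[CH:8]CC[CH:9]=[CH:2]1`, a six-membered carbocycle in which C8, C4, C2 and C9 carry two conjugated double bonds. A methyl group sits on C4, an inner atom of that four-carbon unit. C8 is the terminus bonded directly to C4. C9 is the other terminus, bonded to C2, which carries only hydrogen. Two methylene groups join C8 and C9 on the far side of the ring. The second molecule is `[CH2:5]=[O:3]`, a methylene end C5 doubly bonded to O3.

Now the fork. The two ends of the small molecule can meet the two termini in two ways. On path 1, `C[C:4]1=[CH:8]CC[CH:9]=[CH:2]1.[CH2:5]=[O:3]>>C[C:4]1=[CH:2][C@@H:9]2CC[C@H:8]1[CH2:5][O:3]2`, C8-C5 forms and C9-O3 forms. On path 2, `C[C:4]1=[CH:8]CC[CH:9]=[CH:2]1.[CH2:5]=[O:3]>>C[C:4]1=[CH:2][C@@H:9]2CC[C@H:8]1[O:3][CH2:5]2`, C9-C5 forms and C8-O3 forms. On either path C5-O3, C4-C8 and C2-C9 drop to single bonds, and C2-C4 rises to a double bond. The products, `CC1=C[C@@H]2CC[C@H]1CO2` and `CC1=C[C@@H]2CC[C@H]1OC2`, are bicyclic ethers that differ in which terminus holds the oxygen.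

What would one say from the drawing alone? The forecaster reasoned that the methyl group on C4 pushes electron density into the four-carbon unit, and that this should be felt chiefly at the neighbouring terminus C8. The forecaster thought that C5 is the electrophilic end of the carbonyl partner, so it expected C8 with C5 to be the matched pairing. Path 2 would, in the forecaster's view, send C5 to the terminus that the methyl group helps less. The forecaster argued further that the carbon-carbon bond would run ahead of the carbon-oxygen bond, and that positive character would build on the three remaining carbons. On path 1 the methyl group would then stand at an end of that three-carbon fragment, where it should stabilise the charge. On path 2 the methyl group would stand on the middle carbon, where the forecaster thought it helps hardly at all. The forecaster expected that path 1 would have the lower barrier. The forecaster judged that the methyl group stands at neither reacting terminus, so it expected a moderate gap.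

Before any energy goes on the board, our convention: barriers are counted from the separated molecules; unless something else is named they are given in electronic energy, in the gas phase, at ωB97M-V/def2-TZVP//B3LYP-D3(BJ)/def2-SVP. The blind forecast that path 1 would have the lower barrier holds: the barrier in electronic energy above the separated molecules at ωB97M-V/def2-TZVP//B3LYP-D3(BJ)/def2-SVP in the gas phase on path 2, 21.6 kcal/mol, is higher than that on path 1, 19.4 kcal/mol. As for the size of the difference, the blind forecast of 2.5 kcal/mol for the gap by which path 1 would lie below the other, both barriers taken in electronic energy above the separated molecules at ωB97M-V/def2-TZVP//B3LYP-D3(BJ)/def2-SVP in the gas phase, came out 0.3 kcal/mol too large, which counts as a hit.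

From the common zero, then, the barrier in electronic energy above the separated molecules at ωB97M-V/def2-TZVP//B3LYP-D3(BJ)/def2-SVP in the gas phase of path 1 lies 2.2 kcal/mol below that of path 2. In the calculation, path 1 is favoured over path 2, of the paths computed. We can also ask what the geometry's own level says on the same two saddle points: the barrier in electronic energy above the separated molecules at B3LYP-D3(BJ)/def2-SVP in the gas phase on path 2, 15.8 kcal/mol, is higher than that on path 1, 14.1 kcal/mol.

Does the product side tell the paths apart? For the two ethers, the reaction energy in electronic energy between the separate, relaxed molecules of the two sides at ωB97M-V/def2-TZVP//B3LYP-D3(BJ)/def2-SVP in the gas phase on path 2, -25.4 kcal/mol, and that on path 1, -25.6 kcal/mol, are about the same.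

Next we look into the transition states themselves, and here bond orders are Wiberg bond orders in the IAO basis, at B3LYP-D3(BJ)/def2-SVP. On path 1, C8-C5 has made 47% of its change in bond order at the transition state of path 1, and C9-O3 has made 29% of its change in bond order. Put as a sequence, at the transition state of path 1, C8-C5 is further along than C9-O3. Turning to path 2, C9-C5 has made 46% of its change in bond order at the transition state of path 2, and C8-O3 has made 32% of its change in bond order.

How far along is each saddle point as a whole? Averaged over the new bonds, the mean share of their change in bond order that the two forming bonds have made at the transition state of path 2, 39%, and that at the transition state of path 1, 38%, are about the same. On position, the transition state is early in both paths. What remains is how evenly the bond changes share the work, and there the synchronicity at the transition state of path 1, 0.76, is smaller than that at the transition state of path 2, 0.82.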